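In `C/[N:8]=[C:3](/[N:6]=[N+:7]=[N-:2])C1CCC1`, a methyl group sits on N8 and a cyclobutyl group sits on C3, and these two atoms are joined by a double bond. C3 carries a third substituent, the azide group, which is attached through N6. The azide group is an unbranched chain of three nitrogens, N6, N7 and N2, drawn with two adjacent double bonds, a formal positive charge on the central atom N7 and a formal negative charge on the terminal atom N2. The cyclobutyl group is a saturated ring of four carbons. With its atoms labelled, the reactant reads `C/[N:8]=[C:3](\C1CCC1)[N:6]=[N+:7]=[N-:2]`. The atoms N8, C3, N6, N7 and N2 form a chain of five, with N8 at one end and N2 at the other, and none of the five bears a hydrogen. The whole change is written `C/[N:8]=[C:3](\C1CCC1)[N:6]=[N+:7]=[N-:2]>>C[n:8]1[c:3](C2CCC2)[n:6][n:7][n:2]1`. The two ends of the chain meet: N8-N2 forms, and this new bond closes the ring. In the same step, N8-C3 and N6-N7 drop to single bonds and C3-N6 rises to a double bond. No bond breaks as drawn, and the formal charges of the azide group are gone from the drawn product. That product, `C[n:8]1[n:2][n:7][n:6][c:3]1C1CCC1`, is a tetrazole. Its ring has five members, four nitrogens and one carbon. The methyl group stays on N8, which is now a ring atom bonded to both C3 and N2. The cyclobutyl group stays on C3, the one ring carbon, which stands between N8 and N6. The two substituents therefore sit on neighbouring ring atoms, and N7 lies between N6 and N2 on the opposite side of the ring. None of the bonds inside the cyclobutyl group stands among those that change.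

As drawn, this reaction is an azide-tetrazole ring closure; a card of that class is counted over 34 such reactions that we have computed ourselves, each with a path that joins its two ends; all of them start from an N-methylimidoyl azide. Energies are electronic energies at ωB97M-V/def2-TZVP//B3LYP-D3(BJ)/def2-SVP in the gas phase; a barrier counts from the minimum at the reactant end of the path. Eight of ten barriers of the card lie between 13.6 kcal/mol and 14.0 kcal/mol; the median is 13.8 kcal/mol. How far such an estimate carries, the members show: left out in turn and given the median of the others, they are missed by 0.2 kcal/mol on the mean; for 100% of them the estimate lies within two kcal/mol. The card's estimate for this reaction, made without it, comes to 13.8 kcal/mol. The calculation gives a barrier of 13.7 kcal/mol. That lies at the lower edge of the span of the card's middle eight tenths. The estimate came out 0.1 kcal/mol too high, a miss about as large as the card's mean error of 0.2 kcal/mol. At the saddle point, N8-N2 measures 2.18 Å to 2.20 Å in eight of ten of the card's reactions, 2.19 Å by the card's estimate and 2.18 Å in the calculation. As judged by how far its bonds have changed, the saddle point is early.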